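The acetoxy member: `C/[N+:8]([CH2-:7])=[CH:2]\C#N.CC(=O)O[CH:4]=[CH2:9]>>CC(=O)O[C@@H:4]1[CH2:7][N:8](C)[C@H:2](C#N)[CH2:9]1`. The tert-butyl member: `C/[N+:8]([CH2-:7])=[CH:2]\C#N.CC(C)(C)[CH:4]=[CH2:9]>>CC(C)(C)[C@@H:4]1[CH2:7][N:8](C)[C@H:2](C#N)[CH2:9]1`. The two reactions shown share their class: either one, taken from left to right as drawn, is a 1,3-dipolar cycloaddition of an azomethine ylide to an alkene.

Both reactions share one molecule on the left-hand side, the ylide `[CH2-:7]/[N+:8](C)=[CH:2]/C#N`, in which N8 carries a formal positive charge and a methyl group, a double bond joins N8 to C2, and C7 is a methylene end with a formal negative charge; C2 bears the cyano group. The other molecule on the left-hand side is an alkene with a double bond between C9 and C4, where C9 is a methylene end: `[CH2:9]=[CH:4]OC(C)=O` in the acetoxy member, `[CH2:9]=[CH:4]C(C)(C)C` in the tert-butyl member. The right-hand side of each reaction is one neutral molecule, `CC(=O)O[C@H:4]1[CH2:9][C@@H:2](C#N)[N:8](C)[CH2:7]1` for the acetoxy member and `C[N:8]1[CH2:7][C@@H:4](C(C)(C)C)[CH2:9][C@H:2]1C#N` for the tert-butyl member, with a saturated five-membered ring of C2, C9, C4, C7 and N8. Two bonds form in both reactions, C2-C9 and C7-C4. C9-C4 drops to a single bond, the double bond at N8 is gone, and the two formal charges are gone as well. The one group that is changed stands on C4, an atom whose bonds change: on an alkene carbon on the left-hand side, on a ring carbon bonded to C7 and C9 on the right-hand side. The acetoxy member has it joined through an oxygen atom, the tert-butyl member through a quaternary carbon.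

What is compared throughout is the electronic reaction energy in the gas phase; lower means more negative or less positive, and a lower member is named only where the two differ by more than 1.0 kcal/mol; at neither level is a structure relaxed again: reactants and products stand as optimised at B3LYP-D3(BJ)/def2-SVP; for both members the reaction energy is taken between the separate, relaxed molecules of the two sides, right-hand side less left-hand side. For the reaction energy at B3LYP/def2-SVP the calculation returns -50.6 kcal/mol for the acetoxy member and -48.4 kcal/mol for the tert-butyl member; the acetoxy member's reaction energy is the lower of the two, by 2.2 kcal/mol. At B3LYP-D3(BJ)/def2-SVP, -58.7 kcal/mol is computed as the reaction energy of the acetoxy member, -57.8 kcal/mol as that of the tert-butyl member; neither is named as the lower, since 0.9 kcal/mol is too close to call. The tert-butyl member's reaction energy less the acetoxy member's equals the energy of an exchange on paper, in which the tert-butyl member's reaction runs forwards and the acetoxy member's backwards. Between B3LYP/def2-SVP and B3LYP-D3(BJ)/def2-SVP the shifts in reaction energy are -8.1 kcal/mol for the acetoxy member, -9.4 kcal/mol for the tert-butyl member: the difference goes from +2.2 kcal/mol to +0.9 kcal/mol, a change of 1.3 kcal/mol. The count for this class covers 603 pairs built from 487 reactions: a pair's difference changes by a median of 0.8 kcal/mol, against 7.7 kcal/mol for a reaction energy alone, both as sizes; in eight pairs out of ten the change is 1.4 kcal/mol or less; a lower member is named at B3LYP/def2-SVP in 487 pairs; at B3LYP-D3(BJ)/def2-SVP that member stays lower in 442, gives way in 2, and the call is too close in 43; the pairs counted for the class include this pair. For one more pair from the class, take the difference as it stands at B3LYP/def2-SVP and use that value at B3LYP-D3(BJ)/def2-SVP: eight pairs out of ten stay within 1.4 kcal/mol; of the 487 ranked pairs the ranking survives in 442; for a single reaction energy the median shift is 7.7 kcal/mol: at least twice a difference's 0.8 kcal/mol; agreement between the two settings is counted; the accuracy of either level is a separate matter. In this pair the difference changes by 1.3 kcal/mol, within the rule's 1.4 kcal/mol; at B3LYP/def2-SVP the lower reaction energy belongs to the acetoxy member; at B3LYP-D3(BJ)/def2-SVP the call is too close.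

How often such an estimate holds was counted on some computed cases of the class; for further cases it may hold less often.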